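The bonds to make in `C[C:2]1=[N+:7]([O-:8])CCC1.FC(F)(F)[N:4]=[CH2:6]>>C[C@@:2]12CCC[N:7]1[O:8][CH2:6][N:4]2C(F)(F)F` are C2-N4 and O8-C6.

As drawn, from left to right, this step is a 1,3-dipolar cycloaddition of a nitrone to an imine.

The left side holds two separate molecules. The nitrone `C[C:2]1=[N+:7]([O-:8])CCC1` is a five-membered ring of N7, C2 and three methylene carbons. Its ring double bond is C2-N7, with a formal plus charge on N7 and a formal minus charge on O8, and C2 carries a methyl group. The imine `[CH2:6]=[N:4]C(F)(F)F` is open-chain, with N4-C6 as its double bond. C6 is a methylene end with two hydrogens, and N4 carries the trifluoromethyl group.

The right side holds one molecule, `C[C@@:2]12CCC[N:7]1[O:8][CH2:6][N:4]2C(F)(F)F`. The new bond C2-N4 joins the ring carbon of the nitrone to the imine nitrogen, and the new bond O8-C6 joins the nitrone oxygen to the imine carbon. C2-N7 drops to a single bond, and N4-C6 drops to a single bond. No bond breaks outright. The product has a second five-membered ring, made up of C2, N4, C6, O8 and N7, and the two rings share C2-N7. It carries no formal charges, and C2 is now a stereocentre, drawn as one mirror form.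

Both reaction energies are differences between the separate, relaxed molecules of the two sides, product side less reactant side; the level is B3LYP-D3(BJ)/def2-SVP in the gas phase, for geometries and harmonic frequencies too; throughout this class two molecules become one; 298.15 K, every species an ideal gas at 1 atm. The electronic reaction energy of this step, -24.3 kcal/mol, becomes -5.9 kcal/mol in free energy: the correction amounts to +18.4 kcal/mol. +15.6 kcal/mol is the entropy term by itself: two freely moving molecules have become one, which trades translation and rotation for vibration; beside the entropy term stands +2.8 kcal/mol of zero-point energy and thermal enthalpy. Over 22,021 computed steps of every class in which two molecules become one (up to 28 non-hydrogen atoms), the median correction is +18.1 kcal/mol, four in five from +16.1 kcal/mol to +19.7 kcal/mol; without a class to go by, the estimate is the electronic reaction energy plus 18.1 kcal/mol, give or take 2.0 kcal/mol. The margin is too narrow for some kinds of joining, though, whose correction is only about 15 kcal/mol. Set apart as this class, 73 counted steps show a median correction of +17.6 kcal/mol, with +17.0 kcal/mol to +18.6 kcal/mol for four in five; the step told here stands inside that range. The finer rule puts the reaction energy in free energy of a further step of the class at its electronic reaction energy plus 17.6 kcal/mol, margin 1.0 kcal/mol, that range's farthest reach from its median; neither margin says how accurate a reaction energy is at this level: each measures the spread of the correction. On this step the coarser rule gives -6.2 kcal/mol against -5.9 kcal/mol computed: 0.3 kcal/mol apart, inside the coarser rule's margin of 2.0 kcal/mol. With the class known, -24.3 kcal/mol plus 17.6 kcal/mol comes to -6.7 kcal/mol, which leaves 0.8 kcal/mol to the computed -5.9 kcal/mol, inside the class's margin of 1.0 kcal/mol; here the coarser rule comes nearer.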